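The question: for the step `CO[C@@H:5]1[CH:7]=[C:4](CC#N)[C:6]1=O>>CO/[CH:5]=[CH:7]\[C:4](CC#N)=[C:6]=O`, how high is the barrier, how long is C6-C5 at the transition state, and where on the path does that transition state stand?

The forecaster could see the structures, the bonds that change, the level and the medium; it could see no number of the calculation. The reactant has a four-membered ring. In that ring C6 is the carbonyl carbon, C5 carries the methoxy group and a hydrogen, C4 carries the cyanomethyl group, and C4 and C7 share the ring double bond. C6-C5 breaks. C7-C5 rises to a double bond, C4-C7 drops to a single bond, and C6-C4 rises to a double bond of the ketene. As drawn, from left to right, this step is an electrocyclic ring opening of a cyclobutenone to a vinylketene.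

The forecaster reasoned that the conjugation gained in the open chain should favour the opening. It expected the methoxy group on C5 to act as a donor, to rotate outward and to lower the barrier, but it was mistaken about the rotation: the drawn Z product requires the methoxy group to rotate inward. The cyanomethyl group on C4 was thought to have little effect beyond a small contribution of its own. From these considerations the forecaster arrived at a moderate barrier, one that should be easy to cross for a ring of this kind. The breaking bond was thought to be stretched past a single bond at the transition state but short of full separation. The forecaster reasoned that the ketene carbonyl would offset what the opening gains, and that the transition state should therefore sit in the middle of the path.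

Unless something else is named, an energy here is a free energy (low modes after Grimme, 1 M) at B3LYP-D3(BJ)/def2-TZVP on geometries from B3LYP-D3(BJ)/def2-SVP in the gas phase, and a barrier is counted from the reactant at its lowest located minimum. The calculation gives a barrier of 31.4 kcal/mol in free energy (low modes after Grimme, 1 M) above the reactant at its lowest located minimum at B3LYP-D3(BJ)/def2-TZVP//B3LYP-D3(BJ)/def2-SVP in the gas phase. The blind forecast of 24.0 kcal/mol for the barrier in free energy (low modes after Grimme, 1 M) above the reactant at its lowest located minimum at B3LYP-D3(BJ)/def2-TZVP//B3LYP-D3(BJ)/def2-SVP in the gas phase lies 7.4 kcal/mol under the calculated value. For the step as a whole, the computed figure is a -7.6 kcal/mol reaction energy in free energy (low modes after Grimme, 1 M) between the separate, relaxed molecules of the two sides at B3LYP-D3(BJ)/def2-TZVP//B3LYP-D3(BJ)/def2-SVP in the gas phase. The path has a single stage.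

Now the geometry of the breaking bond. The optimised structures have C6-C5 at 1.58 Å at the reactant end of the path and C6-C5 at 2.12 Å at the transition state. The forecast of 2.12 Å for C6-C5 is exactly the calculated value and counts as a hit.

By bond order is meant the Wiberg bond order in the IAO basis, by charge the IAO charge, at B3LYP-D3(BJ)/def2-SVP. At the carbonyl end of the breaking bond the calculation has C6 with a charge of 0.34 e at the reactant end of the path and C6 with a charge of 0.35 e at the transition state. At the methoxy end stand C5 with a charge of 0.04 e at the reactant end of the path and C5 with a charge of 0.01 e at the transition state.

The saddle point itself carries C6-C5 with a bond order of 0.41 and C6-C4 with a bond order of 1.31. Beside them stand C7-C5 with a bond order of 1.27 and C4-C7 with a bond order of 1.41. C6-C5 stands at 56% of its change in bond order. As to the place of the saddle point on the path, the blind forecast that the transition state would be central holds: this is a central transition state.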